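Which bonds have to be made and broken in `FC(F)[CH2:5][OH:7].Fc1cc(F)cc(C[CH:2]=[O:9])c1>>FC(F)[CH:5]=[O:7].Fc1cc(F)cc(C[CH2:2][OH:9])c1`? H5-C2 and H7-O9 form, while H5-C5 and O7-H7 break. H5 leaves C5 for C2, and H7 leaves O7 for O9. Reading the drawing further, C5-O7 rises to a double bond and C2-O9 drops to a single bond. As drawn, from left to right, this step is an uncatalysed transfer of two hydrogens from an alcohol to a carbonyl group.

What has to be known before a barrier means anything? To begin with, which structures the energies belong to. The saddle point and the minima on both sides were optimised at B3LYP-D3(BJ)/def2-SVP in the gas phase, and every other level here is a single point on those structures. Two questions stay open. How high does this saddle point stand at each level? And how far apart do the levels lie for this one saddle point?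

Unless something else is named, an energy here is an electronic energy at B3LYP-D3(BJ)/def2-SVP in the gas phase and a barrier is counted from the separated molecules. What does the geometry's own level say? The calculation there gives a barrier of 22.2 kcal/mol at B3LYP-D3(BJ)/def2-SVP in the gas phase, in electronic energy, above the separated molecules. The same structures, taken to the next level, carry a barrier of 20.0 kcal/mol at PBE0-D3(BJ)/def2-SVP//B3LYP-D3(BJ)/def2-SVP in the gas phase, in electronic energy, above the separated molecules. The remaining single point, on those structures again, yields a barrier of 28.5 kcal/mol at M06-2X/6-31G(d)//B3LYP-D3(BJ)/def2-SVP in the gas phase, in electronic energy, above the separated molecules.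

Does the other end of the path need the same check? The step as drawn comes, at the geometry's own level, with a reaction energy of 6.2 kcal/mol at B3LYP-D3(BJ)/def2-SVP in the gas phase, in electronic energy, between the separate, relaxed molecules of the two sides. The first single point supplies a reaction energy of 6.5 kcal/mol at PBE0-D3(BJ)/def2-SVP//B3LYP-D3(BJ)/def2-SVP in the gas phase, in electronic energy, between the separate, relaxed molecules of the two sides. The second supplies a reaction energy of 6.1 kcal/mol at M06-2X/6-31G(d)//B3LYP-D3(BJ)/def2-SVP in the gas phase, in electronic energy, between the separate, relaxed molecules of the two sides.

One thing remains to be asked of the barrier: how large is the gap between the geometry's own level and each single point, and in which direction does it run? Taking the levels in the same order, in electronic energy in the gas phase, the change from B3LYP-D3(BJ)/def2-SVP to PBE0-D3(BJ)/def2-SVP//B3LYP-D3(BJ)/def2-SVP lowers the barrier, counted from the separated molecules, by 2.2 kcal/mol. For the remaining level, in electronic energy in the gas phase, the change from B3LYP-D3(BJ)/def2-SVP to M06-2X/6-31G(d)//B3LYP-D3(BJ)/def2-SVP raises the barrier, counted from the separated molecules, by 6.3 kcal/mol.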